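In the diazo compound `COC(=O)[C:3](C#N)=[N+:1]=[N-:9]`, C3 carries a methyl ester group and a cyano group and is joined to N1, which bears the formal positive charge; the terminal N9 bears the negative one. In the alkyne `C[C:2]#[C:6]OC`, C6 carries a methoxy group and C2 a methyl group. The product `COC(=O)[C@:3]1(C#N)[N:1]=[N:9][C:6](OC)=[C:2]1C` is a five-membered ring in which C3 is bonded to four non-hydrogen atoms. Two bonds form, C3-C2 and N9-C6, and C2-C6 drops to a double bond and C3-N1 to a single bond.

The forecaster reasoned, mistakenly, that the two groups on C3 make this carbon the electrophilic end of the dipole and N9 the nucleophilic end; in a diazo compound the nucleophilic end is the carbon. It reasoned that the methoxy group pushes electron density onto C2 and leaves C6 as the electrophilic end of the alkyne. On that mistaken view of the dipole, the forecaster judged this pairing of ends to be favourable, so the climb from the complex should cost little. For the reaction energy, the forecaster argued that two new sigma bonds replace two pi bonds, and it expected a strong release of energy.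

An energy needs its convention: barriers are counted from the complex of the two partners; unless something else is named they are given in electronic energy, in the gas phase, at ωB97M-V/def2-TZVP//B3LYP-D3(BJ)/def2-SVP. For the saddle point, whose reacting atoms form a ring of five, the calculation gives a 29.2 kcal/mol barrier in electronic energy above the complex of the two partners at ωB97M-V/def2-TZVP//B3LYP-D3(BJ)/def2-SVP in the gas phase. As to this height, the blind forecast of 11.0 kcal/mol for the barrier in electronic energy above the complex of the two partners at ωB97M-V/def2-TZVP//B3LYP-D3(BJ)/def2-SVP in the gas phase was 18.2 kcal/mol too low. Across the whole step stands a -47.2 kcal/mol reaction energy in electronic energy between the minima at the two ends of the path at ωB97M-V/def2-TZVP//B3LYP-D3(BJ)/def2-SVP in the gas phase. The blind forecast of -40.0 kcal/mol for the reaction energy in electronic energy between the minima at the two ends of the path at ωB97M-V/def2-TZVP//B3LYP-D3(BJ)/def2-SVP in the gas phase was 7.2 kcal/mol too high.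

The same saddle point can be quoted in other kinds of energy. Adding vibrational terms one after another, going from electronic energy to electronic energy with zero-point energy at B3LYP-D3(BJ)/def2-SVP in the gas phase moves the barrier, counted from the complex of the two partners, by 0.2 kcal/mol, which counts as about the same. Next, going from electronic energy to enthalpy at B3LYP-D3(BJ)/def2-SVP in the gas phase lowers the barrier, counted from the complex of the two partners, by 1.2 kcal/mol. With entropy included, going from electronic energy to free energy (harmonic, 1 atm) at B3LYP-D3(BJ)/def2-SVP in the gas phase raises the barrier, counted from the complex of the two partners, by 1.9 kcal/mol. In the treatment of low modes after Grimme, the entropy of each vibration is placed between that of a harmonic oscillator and that of a free rotor, closer to the rotor the softer the vibration, while zero-point energy and enthalpy stay harmonic. With this treatment, going from electronic energy to free energy (low modes after Grimme, 1 atm) at B3LYP-D3(BJ)/def2-SVP in the gas phase raises the barrier, counted from the complex of the two partners, by 1.1 kcal/mol. The change of standard state leads to a 30.3 kcal/mol barrier in free energy (low modes after Grimme, 1 M) above the complex of the two partners at ωB97M-V/def2-TZVP//B3LYP-D3(BJ)/def2-SVP in the gas phase.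

The level of theory is the remaining choice: with the saddle point and the minima on both sides kept as optimised at B3LYP-D3(BJ)/def2-SVP, the barrier in electronic energy above the complex of the two partners in the gas phase comes to 25.9 kcal/mol at B3LYP-D3(BJ)/def2-SVP, 25.4 kcal/mol at B3LYP/6-31G(d), 30.2 kcal/mol at M06-2X/6-311+G(d,p), 29.9 kcal/mol at ωB97X-D/6-311+G(d,p) and 29.2 kcal/mol at ωB97M-V/def2-TZVP. Against the geometry's own level, set against B3LYP-D3(BJ)/def2-SVP, B3LYP/6-31G(d)//B3LYP-D3(BJ)/def2-SVP moves the barrier, counted from the complex of the two partners, by 0.5 kcal/mol, which counts as about the same, both in electronic energy in the gas phase. For the two other functionals, set against B3LYP-D3(BJ)/def2-SVP, M06-2X/6-311+G(d,p)//B3LYP-D3(BJ)/def2-SVP raises the barrier, counted from the complex of the two partners, by 4.3 kcal/mol, both in electronic energy in the gas phase, and set against B3LYP-D3(BJ)/def2-SVP, ωB97X-D/6-311+G(d,p)//B3LYP-D3(BJ)/def2-SVP raises the barrier, counted from the complex of the two partners, by 4.1 kcal/mol, both in electronic energy in the gas phase.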